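In `[CH:2]#[N+:1][CH2-:7].Clc1cccc([C:5]#[CH:3])c1>>Clc1cccc([C:5]2=[CH:3][CH2:7][N:1]=[CH:2]2)c1` the bonds to be made are C2-C5 and C7-C3, and none is drawn as broken. As drawn, from left to right, this step is a 1,3-dipolar cycloaddition of a nitrile ylide to an alkyne. The nitrile ylide `[CH:2]#[N+:1][CH2-:7]` is an open chain of three heavy atoms. Its end C2 is a carbon bearing one hydrogen and joined by a triple bond to N1, which carries the formal positive charge; its other end C7 is a methylene carbon with the formal negative charge, singly bonded to N1. The alkyne `Clc1cccc([C:5]#[CH:3])c1` is terminal: C3 bears one hydrogen, and C5 bears a benzene ring whose chlorine stands meta to that attachment. The product `Clc1cccc([C:5]2=[CH:3][CH2:7][N:1]=[CH:2]2)c1` has a new five-membered ring of N1, C2, C5, C3 and C7, with double bonds between C5 and C3 and between N1 and C2. C2 now bears C5 and one hydrogen, C5 the chlorophenyl ring, C3 one hydrogen and C7, and C7 two hydrogens, and no atom carries a formal charge. On geometries from B3LYP-D3(BJ)/def2-SVP throughout: electronic energies in the gas phase, with barriers from the separated molecules. 6.5 kcal/mol at B3LYP-D3(BJ)/def2-SVP, 8.8 kcal/mol at ωB97M-V/def2-TZVP: this step's barrier moves by +2.3 kcal/mol between the two. In its class, 143 steps computed alike, the same change comes to +2.8 kcal/mol in the median and to between +2.2 kcal/mol and +3.5 kcal/mol in eight of ten: this step lies inside that span. For a next step computed alike expect the barrier at ωB97M-V/def2-TZVP within 0.7 kcal/mol of its barrier at B3LYP-D3(BJ)/def2-SVP plus the class's median: of the steps counted, eight of ten or more bear that out. For this step the sum of 6.5 kcal/mol and the median is 9.3 kcal/mol; the barrier at ωB97M-V/def2-TZVP is 8.8 kcal/mol, 0.5 kcal/mol away, within the allowance; without the median the distance is 2.3 kcal/mol. This step is one of the 143 steps counted.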